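`O=[c:8]1[o:3][n:4][c:1]([CH:7]2CC2)[o:5]1>>O=[C:8]=[O:3].C1C[CH:7]1[N:4]=[C:1]=[O:5]`

`O=[c:8]1[o:3][n:4][c:1]([CH:7]2CCC2)[o:5]1>>O=[C:8]=[O:3].C1C[CH:7]([N:4]=[C:1]=[O:5])C1`

One class holds both reactions shown: taken from left to right as drawn, either one is a loss of carbon dioxide from a dioxazolone to an isocyanate (the Lossen type).

The single change between the two structures is the ring on C1: a cyclopropyl group in the cyclopropyl member, a cyclobutyl group in the cyclobutyl member. On the left-hand side of each reaction stands one molecule, a five-membered ring of C8, O3, N4, C1 and O5, in which C8 carries an exocyclic oxygen and C1 carries the group. On the right-hand side stand two molecules: carbon dioxide, made up of C8, O3 and the exocyclic oxygen, and an isocyanate, in which the chain of O5, C1 and N4 ends on C7 of the group. The bond changes as drawn are the same for both members. C7-N4 forms. C7-C1, N4-O3 and C8-O5 break, so the five-membered ring is gone. C1-O5 rises to a double bond, and O3-C8 rises to a double bond. Both C7-N4 and C7-C1 end on C7, the attachment atom of the group, so the group sits on an atom whose bonds change; its other ring carbons, two in the cyclopropyl member and three in the cyclobutyl member, stand further off.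

What is compared throughout is the reaction energy at B3LYP-D3(BJ)/def2-SVP in the gas phase; for both members the reaction energy is taken between the separate, relaxed molecules of the two sides, right-hand side less left-hand side; lower means further towards the negative; at 1.0 kcal/mol or less apart, two reaction energies are too close to call; the four numbers rest on the structures optimised at B3LYP-D3(BJ)/def2-SVP, on which the harmonic frequencies are computed at the same level; the conditions behind a free energy are an ideal gas at 1 atm for each molecule, and 298.15 K; both reactions split one molecule into two; the entropy gained with the new free motion enters only the free energy, with a minus sign.

For the reaction energy in electronic energy the calculation returns -37.2 kcal/mol for the cyclopropyl member and -40.1 kcal/mol for the cyclobutyl member, so that the cyclobutyl member lies 2.9 kcal/mol lower.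

In free energy the cyclopropyl member shows a reaction energy of -51.8 kcal/mol, the cyclobutyl member one of -54.5 kcal/mol; the two differ by 2.7 kcal/mol, with the cyclobutyl member the lower.

On paper, the cyclobutyl member's reaction forwards and the cyclopropyl member's backwards add up to an exchange, whose energy is the cyclobutyl member's reaction energy less the cyclopropyl member's.

The cyclopropyl member's reaction energy shifts by -14.6 kcal/mol between electronic energy and free energy; the cyclobutyl member's shifts by -14.4 kcal/mol; the difference was -2.9 kcal/mol and becomes -2.7 kcal/mol: a change of 0.2 kcal/mol.

In this class, where 269 pairs of 190 reactions are counted, the median sizes are 14.1 kcal/mol for the shift of a reaction energy and 0.3 kcal/mol for the change of a difference; in eight pairs out of ten the change stays at 0.6 kcal/mol or less; ranking is possible in electronic energy for 104 pairs: in free energy the ranking comes out the same in 93, opposite in none, too close to call in 11; the pairs counted for the class include this pair.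

In the case of one more pair from this class, take the difference as it stands in electronic energy and use that value in free energy: eight pairs out of ten stay within 0.6 kcal/mol; of the 104 ranked pairs the ranking survives in 93; one reaction energy alone shifts by 14.1 kcal/mol in the median, at least double the 0.3 kcal/mol of a difference; whether the harmonic treatment is right in itself, these counts do not say.

In this pair the difference changes by 0.2 kcal/mol, within the rule's 0.6 kcal/mol; and the cyclobutyl member keeps the lower reaction energy from electronic energy to free energy.

How often such an estimate holds was counted on some computed cases of the class; for further cases it may hold less often.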